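`CC(C)/[CH:3]=[S+:9]/[O-:6].C1CC1[CH:1]=[CH2:7]>>CC(C)[C@@H:3]1[S:9][O:6][CH2:7][C@H:1]1C1CC1`

`CC(C)/[CH:3]=[S+:9]/[O-:6].CNC(=O)[CH:1]=[CH2:7]>>CNC(=O)[C@@H:1]1[C@@H:3](C(C)C)[S:9][O:6][CH2:7]1`

The two reactions drawn here belong to one class: read from left to right, each is a 1,3-dipolar cycloaddition of a sulfine (a thiocarbonyl oxide) to an alkene.

Both the cyclopropyl member and the methylcarbamoyl member start from one and the same sulfine: C3 carries an isopropyl group and a hydrogen and is double-bonded to S9, which bears the formal positive charge, and S9 is joined to O6, which bears the formal negative charge. The three atoms C3, S9 and O6 make up the dipole. Its partner in each reaction is an alkene with the double bond C1-C7, where C7 is a terminal methylene and C1 carries one hydrogen and one substituent. In both reactions two bonds form, C3-C1 and O6-C7. C3-S9 drops to a single bond, and C1-C7 drops to a single bond; no bond breaks. The one group that differs sits directly on C1, an atom of the new bond C3-C1. In the cyclopropyl member it is a ring of three carbons, attached through one of them; in the methylcarbamoyl member it is a carbonyl carbon attached to C1 and bonded to a nitrogen that carries a methyl group. Each product is a ring of five atoms, running C1, C3, S9, O6, C7, with the isopropyl group on C3 and the varied group on C1.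

Electronic energy and the gas phase apply to every barrier here; no structure is optimised anew for either level: the geometries are those of B3LYP-D3(BJ)/def2-SVP; no lower barrier is named where the two lie within 1.0 kcal/mol; for either member a barrier is the height above the separated molecules. Each member's transition state is the exo one; the endo paths are not compared here.

At B3LYP/def2-SVP the barrier is 21.9 kcal/mol for the cyclopropyl member and 15.7 kcal/mol for the methylcarbamoyl member; the methylcarbamoyl member's is the lower by 6.2 kcal/mol.

The cyclopropyl member's barrier stands at 12.2 kcal/mol and the methylcarbamoyl member's at 5.4 kcal/mol at B3LYP-D3(BJ)/def2-SVP: the two lie 6.8 kcal/mol apart, and the methylcarbamoyl member has the lower barrier.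

From B3LYP/def2-SVP to B3LYP-D3(BJ)/def2-SVP the cyclopropyl member's barrier moves by -9.7 kcal/mol and the methylcarbamoyl member's by -10.3 kcal/mol; taken as the methylcarbamoyl member's barrier less the cyclopropyl member's, the gap is -6.2 kcal/mol at B3LYP/def2-SVP and -6.8 kcal/mol at B3LYP-D3(BJ)/def2-SVP, a move of 0.6 kcal/mol.

For the 436 pairs counted in this class, which 356 reactions make up, a single barrier moves by a median of 10.2 kcal/mol, the gap of a pair by a median of 0.6 kcal/mol, signs left aside; eight of ten gaps stay within 1.1 kcal/mol; the order that is called at B3LYP/def2-SVP, in 280 pairs, stands at B3LYP-D3(BJ)/def2-SVP in 250, is turned round in none and is too close to call in 30; this pair is one of those counted.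

Should a further pair of this class come up, carry the gap over from B3LYP/def2-SVP to B3LYP-D3(BJ)/def2-SVP unchanged and allow 1.1 kcal/mol, which covers eight cases of ten; a barrier by itself moves by 10.2 kcal/mol in the median, at least twice as far as a gap (0.6 kcal/mol); how true either level is lies outside these numbers.

With 0.6 kcal/mol, the move of this pair's gap lies within the allowance of 1.1 kcal/mol; and the order stands: the lower barrier is the methylcarbamoyl member's at B3LYP/def2-SVP and at B3LYP-D3(BJ)/def2-SVP.

How often such an estimate holds was counted on some computed cases of the class; for further cases it may hold less often.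

Oxidised sulfur needs a larger basis than def2-SVP. B3LYP-D3(BJ)/def2-SVP puts the barriers too low: on the same geometries ωB97M-V/def2-TZVP gives 23.4 kcal/mol for the cyclopropyl member and 17.3 kcal/mol for the methylcarbamoyl member.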